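On the left of `CC(C)(C)/[N:6]=[C:7](C)/[CH:5]=[C:2](/C)[CH3:8]>>CC(C)(C)[NH:6]/[C:7](C)=[CH:5]\[C:2](C)=[CH2:8]`, the nitrogen N6 carries a tert-butyl group and stands double-bonded to C7. C7 bears a methyl group and is joined to C5, a carbon with one hydrogen of its own. C5 is double-bonded to C2, and C2 carries two methyl groups. One of these is C8, and H8 is one of its three hydrogens. The right side shows the former H8 on N6, which keeps its tert-butyl group, and C8 as a methylene end on C2. C2 keeps its other methyl group, C7 keeps its methyl group, and C5 keeps its hydrogen.

As drawn, from left to right, this step is a [1,5] sigmatropic shift of hydrogen from a methyl group, cis to the imine carbon and facing the lone pair of nitrogen, to the nitrogen of a 1-azadiene, giving a dienamine.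

The bookkeeping runs along the whole chain from C8 to N6. H8-C8 breaks and H8-N6 forms. C8-C2 rises to a double bond, C2-C5 drops to a single bond, C5-C7 rises to a double bond and C7-N6 drops to a single bond. What the drawing leaves open is the cost of the move and the place of its top on the way from C8 to N6. For that I turn to the calculation.

Here the level is B3LYP-D3(BJ)/def2-SVP in the gas phase, energies are told in electronic energy and a barrier is measured from the minimum at the reactant end of the path, save where something else is named. The charges are IAO charges and the bond orders are of Wiberg's kind, in the IAO basis.

The bonds to watch are H8-N6 and H8-C8: at 3% of the stretch of the path in which the bonds change, the electronic energy at B3LYP-D3(BJ)/def2-SVP in the gas phase is 8.2 kcal/mol above the minimum at the reactant end of the path, with H8-N6 at 1.92 Å (bond order 0.05), H8-C8 at 1.10 Å (0.88).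

How high is the climb to the top? The calculation finds a barrier of 23.1 kcal/mol in electronic energy above the minimum at the reactant end of the path at B3LYP-D3(BJ)/def2-SVP in the gas phase. Beside it stands a barrier of 27.1 kcal/mol in electronic energy above the minimum at the reactant end of the path at ωB97M-V/def2-TZVP//B3LYP-D3(BJ)/def2-SVP in the gas phase.

Where does the transition state lie? 42% of the stretch of the path in which the bonds change lies before the transition state. A second way of placing it uses the bonds themselves: the two forming and breaking bonds have made 51% of their change in bond order at the transition state, on average: by that measure (under 40% early, over 60% late) it is central; where it lies on the way, in per cent of the stretch, is another measure.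

And how long are H8-N6 and H8-C8 at that point? At 42% of the stretch of the path in which the bonds change, the electronic energy at B3LYP-D3(BJ)/def2-SVP in the gas phase is 23.1 kcal/mol above the minimum at the reactant end of the path, with H8-N6 at 1.32 Å (bond order 0.44), H8-C8 at 1.39 Å (0.45).

Along the path the bonds change in one stage.

On the right of the drawing the former H8 belongs to N6, so H8-N6 is the bond to look at again, with H8-C8 beside it. The two of them stand like this in the calculation: at 96% of the stretch of the path in which the bonds change, the electronic energy at B3LYP-D3(BJ)/def2-SVP in the gas phase is 8.0 kcal/mol above the minimum at the reactant end of the path, with H8-N6 at 1.02 Å (bond order 0.82), H8-C8 at 1.90 Å (0.06).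

The path goes on beyond the point at 96% of that stretch: the energy there is still 7.6 kcal/mol above the minimum at the product end of the path. The step as a whole has a 0.4 kcal/mol reaction energy in electronic energy between the minima at the two ends of the path at B3LYP-D3(BJ)/def2-SVP in the gas phase.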